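`CC[C@H:3]([CH2:6]C1CC1)[O:7][C:1](SC)=[S:8]`

Let us begin with the ring on the board, the one in which the bonds change: six atoms at the transition state, H6, C6, C3, O7, C1 and S8. Here is the step as drawn, with labels on the reacting atoms: `CC[C@H:3]([CH2:6]C1CC1)[O:7][C:1](SC)=[S:8]>>CC/[CH:3]=[CH:6]/C1CC1.CS[C:1](=[O:7])[SH:8]`. As drawn, from left to right, this step is a Chugaev elimination.

Walk round the ring in the reactant. C3 carries the ethyl group and O7, and it is joined to C6, which carries the cyclopropyl ring and H6. O7 is joined to C1. C1 carries the methylthio group and is double-bonded to S8. H6 and S8 are the two ring atoms with no drawn bond between them in the reactant.

Now the drawn changes, read round the same ring. The H6-S8 bond forms. H6-C6 breaks, and C3-O7 breaks. C6-C3 rises to a double bond, which gives the alkene with its ethyl group and cyclopropyl ring. O7-C1 rises to a double bond and C1-S8 drops to a single bond, which leaves C1 with its methylthio group in the second product, a molecule that holds the former H6 on S8. One reactant gives two products.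

Two conventions go on the board next. The setting, unless another is named: electronic energy, B3LYP-D3(BJ)/def2-SVP, the gas phase, with a barrier measured from the minimum at the reactant end of the path. Throughout, bond orders are Wiberg bond orders in the IAO basis and charges are IAO charges.

Now we put our eye on H6 and on C3-O7: at 23% of the stretch of the path in which the bonds change, the electronic energy at B3LYP-D3(BJ)/def2-SVP in the gas phase is 26.4 kcal/mol above the minimum at the reactant end of the path, with H6-S8 at 2.13 Å (bond order 0.08), H6-C6 at 1.11 Å (0.83), C3-O7 at 1.79 Å (0.64).

How high is the crest of the path? The calculation gives a barrier of 33.4 kcal/mol in electronic energy above the minimum at the reactant end of the path at B3LYP-D3(BJ)/def2-SVP in the gas phase. Beside it stands a barrier of 39.6 kcal/mol in electronic energy above the minimum at the reactant end of the path at ωB97M-V/def2-TZVP//B3LYP-D3(BJ)/def2-SVP in the gas phase.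

Where on the stretch does the transition state lie? 54% of the stretch of the path in which the bonds change lies before the transition state. And how far have the bond changes come there? Judged by how far the bond changes have come at the transition state, 45% on average (under 40% early, over 60% late), the transition state is central; the per cent of the stretch says where it lies on the way, which is another measure.

Do C3-O7 and the two bonds at H6 change together or one after the other? Along the path C3-O7 changes before H6-S8, and along the path C3-O7 changes before H6-C6. Along the path the bonds change in one stage. And at the transition state itself, how does C3-O7 stand against the two bonds at H6? At the transition state, C3-O7 is further along than H6-S8, and at the transition state, C3-O7 is further along than H6-C6.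

We can mark each bond's midpoint on the board. C3-O7 reaches half of its change at 41% of the stretch of the path in which the bonds change; H6-C6 reaches half of its change at 62% of that stretch; H6-S8 reaches half of its change at 64% of that stretch.

Then we turn to H6-S8 and C3-O7 once more: at 75% of the stretch of the path in which the bonds change, the electronic energy at B3LYP-D3(BJ)/def2-SVP in the gas phase is 25.2 kcal/mol above the minimum at the reactant end of the path, with H6-S8 at 1.41 Å (bond order 0.79), H6-C6 at 1.69 Å (0.15), C3-O7 at 2.25 Å (0.08). From the point at 75% of that stretch the energy has 21.0 kcal/mol yet to fall to the minimum at the product end of the path. Overall we find a reaction energy of 4.2 kcal/mol in electronic energy between the minima at the two ends of the path at B3LYP-D3(BJ)/def2-SVP in the gas phase.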